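Look with me at what sits on the reacting atoms of `C1CC1[N+:9](=[CH2:4])[O-:2].CC[C:7](C(F)(F)F)=[O:3]>>CC[C@:7]1(C(F)(F)F)[O:2][N:9](C2CC2)[CH2:4][O:3]1`. On the nitrogen N9 you find a cyclopropyl ring, beside the methylene carbon C4 and the oxygen O2. On the carbonyl carbon C7 you find an ethyl group and a trifluoromethyl group, and O3 is the carbonyl oxygen. The step drawn here, read from left to right, is a 1,3-dipolar cycloaddition of a nitrone to a carbonyl group. What are the two molecules on the left? One is the nitrone, drawn with a double bond C4-N9, a formal plus charge on N9 and a formal minus charge on O2. The other is a ketone, with its double bond O3-C7. What stands on the right? One molecule, with no formal charges, built around a ring of five atoms that runs C7, O2, N9, C4, O3 and back to C7. Which bonds are new? C4-O3 forms and O2-C7 forms. Which are gone? No bond breaks outright: C4-N9 drops to a single bond, and O3-C7 drops to a single bond. What is new at C7? It now carries four different groups and is a stereocentre as drawn. One set of geometries, optimised at B3LYP-D3(BJ)/def2-SVP, serves both levels; a reaction energy is the difference between the separate, relaxed molecules of the two sides; electronic energies in the gas phase are used throughout. The reaction energy of this step is -21.6 kcal/mol at B3LYP-D3(BJ)/def2-SVP, -14.0 kcal/mol at B3LYP-D3(BJ)/def2-TZVP: the reaction energy shifts by +7.6 kcal/mol. Among the 36 steps counted for this class, the same change of level shifts the reaction energy by +7.9 kcal/mol in the median, by +5.9 kcal/mol to +9.0 kcal/mol in eight of ten; among those counted, this step lies inside that span. With a further step of this class in hand, the estimate of the reaction energy at B3LYP-D3(BJ)/def2-TZVP is the value at B3LYP-D3(BJ)/def2-SVP plus 7.9 kcal/mol, with a margin of 2.0 kcal/mol (how far that span reaches from its median); the margin is on the shift between the two levels alone, not on how accurate either level is. This step by the rule: -21.6 kcal/mol plus 7.9 kcal/mol comes to -13.7 kcal/mol; at B3LYP-D3(BJ)/def2-TZVP the calculation gives -14.0 kcal/mol; the difference, 0.3 kcal/mol, is inside the margin. This step's reaction energy is better taken from ωB97M-V/def2-TZVP, which on the same geometries gives -25.4 kcal/mol.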